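`C/C(c1ccccn1)=[C:2]1\[CH2:6][C:8](=O)[O:7]1`

Notes to self, reading the drawing: C2 is a ring atom of a four-membered lactone ring, and it carries an exocyclic double bond to a carbon that bears a methyl group and a pyridine ring, attached through the ring carbon next to the nitrogen. C6 is the ring methylene between C2 and C8. C8 is the carbonyl carbon, and the ring oxygen O7 links it to C2. The reaction as drawn: `C/C(c1ccccn1)=[C:2]1\[CH2:6][C:8](=O)[O:7]1>>CC(c1ccccn1)=[C:2]=[CH2:6].O=[C:8]=[O:7]`. As drawn, from left to right, this step is a loss of carbon dioxide from a 4-alkylidene beta-lactone to an allene.

Two bonds of the ring break, C6-C8 and O7-C2, and the four-membered ring is gone. C8 leaves with O7 and its carbonyl oxygen as carbon dioxide `O=[C:8]=[O:7]`, and C8-O7 rises to a double bond. C6-C2 rises to a double bond as well. In the allene `[CH2:6]=[C:2]=C(C)c1ccccn1`, C2 now bears two double bonds and no oxygen, and C6 is a methylene end.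

Both barriers are electronic energies in the gas phase, counted from the reactant at its lowest located minimum, on geometries from B3LYP-D3(BJ)/def2-SVP. Between B3LYP-D3(BJ)/def2-SVP and ωB97M-V/def2-TZVP this step's barrier moves by +4.3 kcal/mol: from 47.8 kcal/mol to 52.1 kcal/mol. In its class, 60 steps computed alike, the same change comes to +3.9 kcal/mol in the median and to between +3.3 kcal/mol and +4.5 kcal/mol in eight of ten: this step lies inside that span. Take the barrier at B3LYP-D3(BJ)/def2-SVP of a next step computed alike and add the median of its class; the barrier at ωB97M-V/def2-TZVP should lie within 0.6 kcal/mol of that: in the class itself that held for eight of ten or more of the steps. On this step itself the barrier at B3LYP-D3(BJ)/def2-SVP lies 4.3 kcal/mol from the one at ωB97M-V/def2-TZVP; the median added brings it to 51.7 kcal/mol, 0.4 kcal/mol away: within the allowance. The 60 steps counted include this step.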